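In the reactant `C/[CH:1]=[CH:9]/[CH2:8][O:7]/[CH:5]=[CH:3]/c1ccc(Cl)cc1`, a methyl group sits on C1 and a chlorophenyl group on C3. C1 and C3 are the two ends of a chain of six atoms, and O7 stands inside it between C5 and C8. The product is `C[C@@H:1]([CH:9]=[CH2:8])[C@H:3](c1ccc(Cl)cc1)[CH:5]=[O:7]`.

What has to change? C3-C1 forms and O7-C8 breaks. C5-O7 rises to a double bond and C8-C9 rises to a double bond, while C3-C5 drops to a single bond and C9-C1 drops to a single bond. As drawn, from left to right, this step is a Claisen-type [3,3]-sigmatropic rearrangement of an allyl vinyl or allyl aryl ether, sulfide or amine. The six reacting atoms form a ring at the saddle point, in a boat shape.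

How high should the climb be? The forecaster reasoned that a bond between two substituted carbons would raise the barrier. It reasoned that the chlorophenyl group would lose conjugation with the enol ether double bond as C3 rehybridized. The aryl group was expected to compensate in part by delocalizing charge. The forecaster expected the boat to cost more than a chair.

Where should the step lead? The forecaster judged that the new carbonyl would be strongly favourable. It expected the lost conjugation between arene and enol ether to trim that gain, and it expected a step running downhill.

Now the climb itself. Here the level is ωB97M-V/def2-TZVP//B3LYP-D3(BJ)/def2-SVP in the gas phase, energies are told in electronic energy and a barrier is measured from the reactant at its lowest located minimum, save where something else is named. The saddle point stands at a 33.9 kcal/mol barrier at ωB97M-V/def2-TZVP//B3LYP-D3(BJ)/def2-SVP in the gas phase, in electronic energy, above the reactant at its lowest located minimum. The blind forecast of 29.0 kcal/mol for the barrier in electronic energy above the reactant at its lowest located minimum at ωB97M-V/def2-TZVP//B3LYP-D3(BJ)/def2-SVP in the gas phase came out 4.9 kcal/mol too low.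

Where does the count start? A second starting point yields a 33.9 kcal/mol barrier at ωB97M-V/def2-TZVP//B3LYP-D3(BJ)/def2-SVP in the gas phase, in electronic energy, above the minimum at the reactant end of the path.

What do other levels make of the same structures? With the saddle point and the minima on both sides kept as optimised at B3LYP-D3(BJ)/def2-SVP, the barrier in electronic energy above the reactant at its lowest located minimum in the gas phase comes to 26.8 kcal/mol at B3LYP-D3(BJ)/def2-SVP, 30.8 kcal/mol at PBE0-D3(BJ)/def2-SVP, 33.4 kcal/mol at ωB97X-D/def2-TZVP and 33.9 kcal/mol at ωB97M-V/def2-TZVP. For the first of two shifts, with B3LYP-D3(BJ)/def2-SVP as the reference, PBE0-D3(BJ)/def2-SVP//B3LYP-D3(BJ)/def2-SVP gives a barrier, counted from the reactant at its lowest located minimum, that is 4.0 kcal/mol higher, in electronic energy in the gas phase. For the second, with B3LYP-D3(BJ)/def2-SVP as the reference, ωB97X-D/def2-TZVP//B3LYP-D3(BJ)/def2-SVP gives a barrier, counted from the reactant at its lowest located minimum, that is 6.6 kcal/mol higher, in electronic energy in the gas phase.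

What does a continuum solvent do to the climb? In one case, the barrier, counted from the reactant at its lowest located minimum, falls by 1.4 kcal/mol on the way from the gas phase into a conductor-like polarizable continuum model of acetonitrile, at B3LYP-D3(BJ)/def2-SVP, in electronic energy. In the next, the barrier, counted from the reactant at its lowest located minimum, moves by 0.5 kcal/mol on the way from the gas phase into the SMD (solvation model based on density) continuum model of acetonitrile, at B3LYP-D3(BJ)/def2-SVP, in electronic energy: the two values count as about the same. In the third, the barrier, counted from the reactant at its lowest located minimum, moves by 0.7 kcal/mol on the way from the gas phase into a conductor-like polarizable continuum model of toluene, at B3LYP-D3(BJ)/def2-SVP, in electronic energy: the two values count as about the same. In the fourth, the barrier, counted from the reactant at its lowest located minimum, moves by 0.0 kcal/mol on the way from the gas phase into the SMD (solvation model based on density) continuum model of toluene, at B3LYP-D3(BJ)/def2-SVP, in electronic energy: the two values count as about the same.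

Where does the step lead? The path ends with a reaction energy of -9.8 kcal/mol at B3LYP-D3(BJ)/def2-SVP in the gas phase, in electronic energy, between the minima at the two ends of the path. The calculation gives a reaction energy of -12.9 kcal/mol at ωB97M-V/def2-TZVP//B3LYP-D3(BJ)/def2-SVP in the gas phase, in electronic energy, between the minima at the two ends of the path. The step also has a reaction energy of -14.1 kcal/mol at ωB97M-V/def2-TZVP//B3LYP-D3(BJ)/def2-SVP in the gas phase, in electronic energy, between the reactant and the product, each at its lowest located minimum. The blind forecast of -15.0 kcal/mol for the reaction energy in electronic energy between the reactant and the product, each at its lowest located minimum at ωB97M-V/def2-TZVP//B3LYP-D3(BJ)/def2-SVP in the gas phase came out 0.9 kcal/mol too low, which counts as a hit.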